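Two bonds have to be broken in `CCC(=O)[C:4]1=[CH:7][C@H:8](c2ccccc2)[N:5]=[N:2][CH2:1]1>>CCC(=O)[C:4](/[CH:7]=[CH:8]\c1ccccc1)=[CH2:1].[N:5]#[N:2]`: C8-N5 and C1-N2. No pair of atoms that stands apart in the reactant is joined in the products, so what has to be made here is extra bonding between atoms that are already linked.

As drawn, from left to right, this step is a retro-Diels-Alder loss of dinitrogen from a 3,6-dihydropyridazine to a diene.

The reactant `CCC(=O)[C:4]1=[CH:7][C@H:8](c2ccccc2)[N:5]=[N:2][CH2:1]1` is a six-membered ring with two adjacent nitrogen atoms. N5 is bonded to C8, and N2 is bonded to C1. C8 carries the phenyl group, C1 is a methylene carbon, and C4 carries the propanoyl group. Double bonds join C4 to C7 and N2 to N5. The two bonds that must break are therefore unlike as drawn, one ending at a carbon with a phenyl group and the other at a methylene carbon.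

The remaining changes can be read from the same drawing. C7-C4 drops to a single bond. C8-C7 rises to a double bond. C4-C1 rises to a double bond. N2-N5 rises to a triple bond. What leaves is `N#N`, and what stays is the diene `C=C(/C=C\c1ccccc1)C(=O)CC`. The phenyl ring, the ethyl chain and the carbonyl group of the propanoyl substituent stand on neither list of changes.

Several questions are open. How high is the barrier? Where on the path does the transition state lie? Do C8-N5 and C1-N2 change together or one after the other? And does the path pass through an intermediate?

Two conventions are needed to answer them. Throughout, barriers are counted from the minimum at the reactant end of the path; unless something else is named they are given in electronic energy, in the gas phase, at B3LYP-D3(BJ)/def2-SVP. Likewise, by bond order is meant the Wiberg bond order in the IAO basis, by charge the IAO charge.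

The two carbon-nitrogen bonds of the ring are the things to watch, each with its length and bond order, and the energy beside them. 1% into the stretch of the path in which the bonds change, the electronic energy at B3LYP-D3(BJ)/def2-SVP in the gas phase stands at 2.2 kcal/mol above the minimum at the reactant end of the path; C8-N5 is 1.61 Å long (bond order 0.83), C1-N2 is 1.52 Å long (0.92).

The next place to look is the summit of the climb. The transition state lies at 30% of the stretch of the path in which the bonds change. The same two bonds can be inspected at that saddle point. 30% into the stretch of the path in which the bonds change, the electronic energy at B3LYP-D3(BJ)/def2-SVP in the gas phase stands at 7.5 kcal/mol above the minimum at the reactant end of the path; C8-N5 is 1.99 Å long (bond order 0.48), C1-N2 is 1.67 Å long (0.71). Judged by how far the bond changes have come, the transition state is early.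

The climb to the saddle point comes out as a 7.5 kcal/mol barrier in electronic energy above the minimum at the reactant end of the path at B3LYP-D3(BJ)/def2-SVP in the gas phase, with a 12.2 kcal/mol barrier in electronic energy above the minimum at the reactant end of the path at ωB97M-V/def2-TZVP//B3LYP-D3(BJ)/def2-SVP in the gas phase standing beside it.

What of the sequence of the two bond changes? The midpoint of each can be placed on one common scale. C8-N5 is half changed at 32% of the stretch of the path in which the bonds change, and C1-N2 is half changed at 45% of that stretch.

Is there an intermediate between the two ends of the path? The path has a single stage.

Beyond the saddle point, the two carbon-nitrogen bonds and the energy are once more what there is to look at. 77% into the stretch of the path in which the bonds change, the electronic energy at B3LYP-D3(BJ)/def2-SVP in the gas phase stands at 12.1 kcal/mol below the minimum at the reactant end of the path; C8-N5 is 2.38 Å long (bond order 0.09), C1-N2 is 2.22 Å long (0.14). The point at 77% of that stretch is not the path's end: its energy stands 20.4 kcal/mol above the minimum at the product end of the path. The step has a reaction energy in electronic energy between the minima at the two ends of the path at B3LYP-D3(BJ)/def2-SVP in the gas phase that comes to -32.5 kcal/mol.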